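`[CH2:6]=[S+:8][O-:2].C/[CH:7]=[CH:1]\C=O`

The ring in which the bonds change has five atoms, C6, S8, O2, C1 and C7, and the reaction as drawn lays them out: `[CH2:6]=[S+:8][O-:2].C/[CH:7]=[CH:1]\C=O>>C[C@@H:7]1[CH2:6][S:8][O:2][C@@H:1]1C=O`. As drawn, from left to right, this step is a 1,3-dipolar cycloaddition of a sulfine (a thiocarbonyl oxide) to an alkene. The dipole is the sulfine `[CH2:6]=[S+:8][O-:2]`: its methylene end, C6, is double-bonded to S8, which bears the formal positive charge, and O2 bears the formal negative charge. The alkene `C/[CH:7]=[CH:1]\C=O` is an unsaturated aldehyde whose double bond joins C7, carrying a methyl group, to C1, carrying the formyl group; these two groups are drawn cis. The product `C[C@@H:7]1[CH2:6][S:8][O:2][C@@H:1]1C=O` is a single neutral molecule, a saturated ring of one sulfur, one oxygen and three carbons. Two bonds are new in it: C6-C7 forms between the methylene end and the methyl-bearing carbon, and O2-C1 forms between the oxygen and the formyl-bearing carbon. C6-S8 drops to a single bond, and C7-C1 drops to a single bond. C7 and C1 are stereocentres in the product, each drawn with a defined configuration. Everything here is at B3LYP-D3(BJ)/def2-SVP in the gas phase, the geometries and harmonic frequencies too; the class is one in which two molecules become one; both reaction energies are taken between the separate, relaxed molecules of the two sides, the reactant side's energy being taken off the product side's. A correction of +4.8 kcal/mol leads from this step's reaction energy of -41.3 kcal/mol in electronic energy to -36.5 kcal/mol with zero-point energy. Zero-point energy is what vibrations hold even at absolute zero; two molecules end as one, so free motion has turned into further vibrations, and the product side holds more zero-point energy. Across all classes, over 22,029 computed steps in which two molecules become one (none larger than 28 non-hydrogen atoms), around a median of +4.5 kcal/mol, four in five of the corrections lie from +3.4 kcal/mol to +5.6 kcal/mol; for a step whose class is not counted, that gives: electronic reaction energy plus 4.5 kcal/mol, margin 1.1 kcal/mol. That margin comes from the classes counted, most of them cycloadditions, and holds less often outside them. Counting this class alone, 512 steps give a median correction of +4.7 kcal/mol, four in five between +4.3 kcal/mol and +5.1 kcal/mol; the step told here stands inside that range. To estimate the reaction energy with zero-point energy of a further step of this class, add 4.7 kcal/mol to its electronic reaction energy and allow 0.4 kcal/mol, as far as that range reaches from the median; it is the correction's spread that the margin measures: how accurate the reaction energy is at this level is another matter. Worked on this step, the rule by the count of molecules gives -36.8 kcal/mol; computed: -36.5 kcal/mol; 0.3 kcal/mol apart, inside the count's margin of 1.1 kcal/mol. The class's rule on this step: -41.3 kcal/mol plus 4.7 kcal/mol gives -36.6 kcal/mol, 0.1 kcal/mol from the computed -36.5 kcal/mol, inside the class's margin of 0.4 kcal/mol; here the class's rule comes nearer. The def2-SVP basis is too small for the bonds of oxidised sulfur. This step's electronic reaction energy is better taken from ωB97M-V/def2-TZVP, which on the same geometries gives -33.6 kcal/mol.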